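A: Start with `[H]/N=[C:4](/C)[NH:3][C:1](=O)[OH:6]` as drawn. C4 carries a methyl group, an imine nitrogen and N3. N3 bears one hydrogen and links C4 to C1. C1 has a carbonyl oxygen and the hydroxyl oxygen O6.

B: And the products?

A: `[H]/N=[C:4](/C)[OH:6]` and `[NH:3]=[C:1]=O`. O6 keeps its hydrogen and ends up on C4, so C4-O6 forms. N3-C4 breaks and C1-O6 breaks. N3 and C1 leave in one fragment with the carbonyl oxygen.

B: So the reacting atoms are C4, N3, C1 and O6, a ring of four atoms at the transition state. What would one expect from the structures alone?

A: A forecaster who saw only the structures reasoned that O6 would attack C4 as a nucleophile. It reasoned that the two cleavages would set in only once the new bond was there. So it expected C4-O6 to change before N3-C4.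

B: And the place of the saddle point?

A: The forecaster thought that bond making would be advanced there and cleavage only starting, so it expected a central transition state. It also pictured an addition phase and a fragmentation phase as distinct in character, and it expected two stages through a single saddle point.

B: The height?

A: The forecaster argued that a four-centre shift should suffer from poor overlap. It reasoned that two sigma bonds would break against one formed, so it expected the climb to be costly.

B: Then on to the calculation. Conventions before anything else.

A: Throughout, energies are given in electronic energy at B3LYP-D3(BJ)/def2-SVP in the gas phase, unless something else is named, and a barrier is counted from the minimum at the reactant end of the path. Also, by bond order is meant the Wiberg bond order in the IAO basis, by charge the IAO charge.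

B: Where do O6 and C4 stand at the reactant end of the stretch?

A: The three bonds of the ring can be read there: at 1% of the stretch of the path in which the bonds change the electronic energy at B3LYP-D3(BJ)/def2-SVP in the gas phase is 10.7 kcal/mol above the minimum at the reactant end of the path, with C4-O6 at 2.43 Å (bond order 0.01), N3-C4 at 1.45 Å (0.95), C1-O6 at 1.36 Å (1.02).

B: Next I want the top of the path. Where does it lie?

A: On the path, the transition state lies at 61% of the stretch of the path in which the bonds change. The calculation finds a barrier in electronic energy above the minimum at the reactant end of the path at B3LYP-D3(BJ)/def2-SVP in the gas phase that comes to 68.9 kcal/mol. A single point on the same geometry yields a barrier in electronic energy above the minimum at the reactant end of the path at ωB97M-V/def2-TZVP//B3LYP-D3(BJ)/def2-SVP in the gas phase that comes to 69.1 kcal/mol.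

B: Against the estimate of the height?

A: The blind forecast of 40.0 kcal/mol for the barrier in electronic energy above the minimum at the reactant end of the path at B3LYP-D3(BJ)/def2-SVP in the gas phase came out 28.9 kcal/mol too low.

B: How do the bonds compare at the saddle point itself?

A: Two comparisons are available: at the transition state, C4-O6 is less advanced than N3-C4, and at the transition state, C1-O6 is less advanced than N3-C4. So the guess that bond making would be advanced there and cleavage only starting does not hold for N3-C4.

B: The position, judged by the bond changes?

A: The blind forecast that the transition state would be central holds: judged by how far the bond changes have come, the transition state is central.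

B: Now past the saddle point. What remains of the link from N3 to C4, and what does O6 still share with C1?

A: On the product side, at 76% of the stretch of the path in which the bonds change the electronic energy at B3LYP-D3(BJ)/def2-SVP in the gas phase is 59.0 kcal/mol above the minimum at the reactant end of the path, with C4-O6 at 1.54 Å (bond order 0.78), N3-C4 at 2.19 Å (0.11), C1-O6 at 1.81 Å (0.34).

B: Does that fix a sequence for the new bond and the amidine cleavage?

A: As for the sequence, the blind forecast that C4-O6 would change before N3-C4 along the path has the numbers leaning against it: they put N3-C4 ahead, though not by enough on every measure for a firm call.

B: That leaves the shape of the path.

A: On that point, the forecast that the path would run in two stages does not hold: along the path the bonds change in one stage.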